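Look at the two molecules as drawn before you think about any energy. The first is `CS[c:6]1o[cH:8][cH:1][cH:3]1`, a five-membered ring with one oxygen; C6 carries a methylthio group, and C8 on the other side of the oxygen carries a hydrogen. The second is `C[C:9](C=O)=[CH2:4]`. Here C9 bears a methyl group and the aldehyde group, and C4 is a plain methylene end. Which bonds must change? C6-C9 forms and C8-C4 forms. The product is `CS[C@:6]12O[C@H:8]([CH:1]=[CH:3]1)[CH2:4][C@@:9]2(C)C=O`, a bicycle with an oxygen bridge. The reacting atoms make a ring of six atoms at the transition state, and its shape is exo, with the enal s-cis.

What would you say about the height of the climb from the structures alone? The forecaster reasoned that the sulfur lone pairs feed the ring and that the aldehyde pulls charge on the other partner. It reasoned that the two partners suit each other and that the five-membered ring already keeps its four carbons in the reactive shape, so it expected the climb to be eased. For the reaction energy, the forecaster argued that the ring gives up its special stabilisation and that a quaternary carbon arises at C9 in a bridged frame. It expected these costs to offset part of the gain from two new single bonds.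

Now you need a convention: unless something else is named, an energy here is an electronic energy at ωB97M-V/def2-TZVP on geometries from B3LYP-D3(BJ)/def2-SVP in the gas phase, and a barrier is counted from the separated molecules. For this saddle point the calculation gives a barrier of 20.4 kcal/mol in electronic energy above the separated molecules at ωB97M-V/def2-TZVP//B3LYP-D3(BJ)/def2-SVP in the gas phase. On the climb, the blind forecast of 18.0 kcal/mol for the barrier in electronic energy above the separated molecules at ωB97M-V/def2-TZVP//B3LYP-D3(BJ)/def2-SVP in the gas phase was 2.4 kcal/mol too low. The other side of the step has a reaction energy of -11.5 kcal/mol in electronic energy between the separate, relaxed molecules of the two sides at ωB97M-V/def2-TZVP//B3LYP-D3(BJ)/def2-SVP in the gas phase. The blind forecast of -12.0 kcal/mol for the reaction energy in electronic energy between the separate, relaxed molecules of the two sides at ωB97M-V/def2-TZVP//B3LYP-D3(BJ)/def2-SVP in the gas phase was 0.5 kcal/mol too low, which counts as a hit.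

From where else can you count? The two partners form a complex, and from that zero you get a barrier of 22.6 kcal/mol in electronic energy above the complex of the two partners at ωB97M-V/def2-TZVP//B3LYP-D3(BJ)/def2-SVP in the gas phase.

And what do other levels make of the same geometries? Side by side, on the geometries optimised at B3LYP-D3(BJ)/def2-SVP, the saddle point's and those of the minima on both sides, the barrier in electronic energy above the separated molecules in the gas phase comes to 11.8 kcal/mol at B3LYP-D3(BJ)/def2-SVP, 16.2 kcal/mol at M06-2X/6-31G(d), 13.3 kcal/mol at PBE0-D3(BJ)/def2-TZVP and 20.4 kcal/mol at ωB97M-V/def2-TZVP. As for the shifts, set against B3LYP-D3(BJ)/def2-SVP, M06-2X/6-31G(d)//B3LYP-D3(BJ)/def2-SVP raises the barrier, counted from the separated molecules, by 4.4 kcal/mol, both in electronic energy in the gas phase. Likewise, set against B3LYP-D3(BJ)/def2-SVP, PBE0-D3(BJ)/def2-TZVP//B3LYP-D3(BJ)/def2-SVP raises the barrier, counted from the separated molecules, by 1.5 kcal/mol, both in electronic energy in the gas phase.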